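`c1coc(C/[C:9](=[O+:4]/[O-:3])[CH2:1]c2ccco2)c1`

H1-O3 has to form and H1-C1 has to break to get across `c1coc(C/[C:9](=[O+:4]/[O-:3])[CH2:1]c2ccco2)c1>>c1coc(C/[C:9]([O:4][OH:3])=[CH:1]/c2ccco2)c1`.

As drawn, from left to right, this step is a 1,4-shift of a hydrogen from the syn alkyl group of a carbonyl oxide to its end oxygen.

Reading the left side the way I read any starting material, I see the carbonyl oxide unit at the centre of the molecule. C9 is double-bonded to O4, O4 carries a formal plus charge, and O3 is the terminal oxygen with a formal minus charge. C9 has two further neighbours, and as drawn they are the same group: a methylene carbon carrying a furan ring. One of these methylene carbons is C1, and H1 is one of its two hydrogens.

Now the connections that matter for the move. H1 is on C1, C1 is on C9, C9 is on O4, and O4 is on O3. The hydrogen starts at one end of that chain of heavy atoms and finishes on the terminal oxygen at the other end.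

On the right side, O3 carries the former H1 and is still joined to O4, which gives a hydroperoxide group on C9. C1-C9 rises to a double bond. C9-O4 drops to a single bond. The formal plus on O4 and the formal minus on O3 are both gone, and the product is a neutral vinyl hydroperoxide.

Next, what the reacting atoms carry. C1 bears its furan ring directly, joined through the ring carbon next to the ring oxygen, and it keeps its remaining hydrogen. In the product that ring is attached straight to one end of the new carbon-carbon double bond. C9 bears the second methylene group with its own furan ring, and that group is drawn the same on both sides. O3 and O4 carry no substituents in the reactant. Each furan has a ring of five atoms, four carbons and one oxygen, and no bond in either ring is redrawn in this step.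

A bond's progress is the share made of its change in Wiberg bond order from end to end of the path; the energies, electronic, in the gas phase, at B3LYP-D3(BJ)/def2-SVP, count from the minimum at the reactant end of the path. The step has a barrier of 18.9 kcal/mol and a reaction energy of -16.0 kcal/mol. The saddle point in numbers: H1-O3 1.34 Å (bond order 0.38) and H1-C1 1.36 Å (bond order 0.48). At the saddle point the two forming and breaking bonds have come 46% of their way on the mean; its class, 54 steps computed alike, has a median of 44%, with eight of ten from 42% to 48%: this step lies inside that span. Cut in two at their median reaction energy, -17.3 kcal/mol, these steps part so: the more downhill half has its saddle points at a median of 43%, the other half at 46%: 3 points apart, the more downhill half the less far along, but step by step the tie is weak (a correlation of +0.27 between reaction energy and progress; under +0.50): in this class the two halves do not part clearly; this step is of the less downhill half. From class to class: of the 167 classes computed alike, the third whose median reaction energies are the most downhill (-107.9 kcal/mol to -35.0 kcal/mol) has its classes' saddle points at a median of 26%, the middle third 39%, the third at the uphill end (-7.8 kcal/mol to +38.4 kcal/mol) 51%; this step's class, at -17.3 kcal/mol, is of the middle third; for related steps textbooks know this direction, the more downhill the earlier the saddle point, as the Hammond postulate. On a next step of this step's class allow for 4 points to either side of the class's median: eight of ten or more of its steps lie within that.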